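Student: When someone quotes "the barrier" of this step, which number do they mean?

Tutor: Look at the bonds, because everything hangs on them. Two bonds change in `FC(F)(F)c1cc([C@H]2[C@H]3CCCC[N:7]3[C@@H](O2)c2cc(c(Cl)cc2)Cl)c2cccc(C(F)(F)F)c2n1.C[CH2:2][Br:5]>>C[CH2:2][N@@+:7]12CCCC[C@@H]1[C@H](c1cc(C(F)(F)F)nc3c(C(F)(F)F)cccc13)O[C@H]2c1ccc(Cl)c(Cl)c1.[Br-:5]`: N7-C2 forms and C2-Br5 breaks. The step is an SN2 attack on an alkyl halide by a tertiary amine. In the substrate, N7 belongs to both the five-membered ring and the six-membered ring and carries three carbons. In the product, N7 carries a fourth carbon, C2 of the ethyl group, and a formal positive charge, while Br5 stands alone as bromide.

Between these two sides lies one saddle point, and its height can be quoted in several ways. Which kind of energy is meant? From which zero is the count made? How far apart do the answers lie?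

Let us fix a convention for the numbers: barriers count from the separated molecules, in gas-phase electronic energy, except where stated. A neural network potential named OrbMol v2 produced both geometries and energies. For this step the computation finds a 28.9 kcal/mol barrier above the separated molecules, in electronic energy. The path started from one starting conformer.

Now take the kind of energy. The treatment of low modes after Grimme gives each vibration an entropy between that of a harmonic oscillator and that of a free rotor, closer to the rotor the softer the vibration, while zero-point energy and enthalpy stay harmonic. With that treatment in place, the barrier from the isolated molecules goes up by 15.2 kcal/mol as free energy (1 atm, 298 K, low modes after Grimme) replaces electronic energy. The same saddle point then carries a 44.1 kcal/mol barrier above the isolated molecules, in free energy.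

Now take the zero. The substrate and the bromoethane can be counted apart, or as the pair that they form. The pair gives a 32.6 kcal/mol barrier above the two partners' complex, in electronic energy. Put as a gap between the two zeros, from the complex of both partners the electronic barrier is 3.7 kcal/mol higher than from the isolated molecules. In free energy, the pair gives a 35.1 kcal/mol barrier above the partners' complex, in free energy. The potential aims to copy ωB97M-V with def2-TZVPD.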